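I start with what is drawn. The reactant is `Fc1ccc(/[CH:8]=[CH:5]\[O:4][CH2:9][CH:6]=[CH2:2])cc1`. An oxygen, O4, joins two pieces. On one side sits a vinyl unit, C5 and C8, drawn with a double bond between them. On the other side sits an allyl unit, C9, C6 and C2, with the double bond at the outer end. C8 carries the fluorophenyl ring. The fluorine stands para to C8 on that ring. C9 is a methylene group bound to O4. C2 is a terminal methylene end.

Now the bonds. C8-C2 forms. O4-C9 breaks. C5-O4 rises to a double bond, and I get an aldehyde. C9-C6 rises to a double bond. C8-C5 drops to a single bond, and C6-C2 drops to a single bond. The reacting atoms form a ring of six at the transition state. C8 ends up as a stereocentre.

Here is the fork. The bonds are the same on both paths. The ring shape differs: one path goes by boat, the other by chair. The boat path gives `[CH2:9]=[CH:6][CH2:2][C@H:8]([CH:5]=[O:4])c1ccc(F)cc1`. The chair path gives `[CH2:9]=[CH:6][CH2:2][C@@H:8]([CH:5]=[O:4])c1ccc(F)cc1`. The two products are drawn as mirror images, but the configuration shown at C8 is arbitrary: each path gives both enantiomers.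

What would one expect from the structures alone? The forecaster reasoned that the chair ring would keep the forming and breaking bonds staggered. It reasoned that the boat would set them eclipsed, with filled orbitals in a repulsive alignment. The forecaster thought that the flat aryl ring would ask for little space in either shape, so the difference should come from the ring shape itself. The para fluorine was expected to act alike on both paths. The forecaster judged that the boat would have no compensating feature. The forecaster expected that the chair path would have the lower barrier, and it thought that the usual margin would be somewhat attenuated by the conjugated aryl group.

I need a convention for the energies: the level is ωB97M-V/def2-TZVP//B3LYP-D3(BJ)/def2-SVP in the gas phase and the energies are given in electronic energy, unless something else is named; a barrier is counted from the reactant at its lowest located minimum. On which shape lies below, the blind forecast that the chair path would have the lower barrier holds: the barrier in electronic energy above the reactant at its lowest located minimum at ωB97M-V/def2-TZVP//B3LYP-D3(BJ)/def2-SVP in the gas phase on the chair path, 31.3 kcal/mol, is lower than that on the boat path, 35.6 kcal/mol. For the size of the gap, the blind forecast of 4.0 kcal/mol for the gap by which the chair path would lie below the other, both barriers taken in electronic energy above the reactant at its lowest located minimum at ωB97M-V/def2-TZVP//B3LYP-D3(BJ)/def2-SVP in the gas phase, came out 0.3 kcal/mol too small, which counts as a hit.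

I commit to the verdict next. In the calculation the barrier in electronic energy above the reactant at its lowest located minimum at ωB97M-V/def2-TZVP//B3LYP-D3(BJ)/def2-SVP in the gas phase of the chair path lies 4.3 kcal/mol below that of the boat path. Accordingly, the chair path is favoured over the boat path, of the paths computed.

Do the products set the paths apart? The computed answer is that the reaction energy in electronic energy between the separate, relaxed molecules of the two sides at ωB97M-V/def2-TZVP//B3LYP-D3(BJ)/def2-SVP in the gas phase on the boat path, -16.5 kcal/mol, and that on the chair path, -16.2 kcal/mol, are about the same. The small gap between them can only come from the conformers computed.

Now I go to the saddle points themselves. The boat structure has C8-C2 at 2.57 Å and O4-C9 at 2.11 Å at the boat transition state. The chair structure has C8-C2 at 2.47 Å and O4-C9 at 2.01 Å at the chair transition state.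

How far have the bonds come? One definition is due: by bond order is meant the Wiberg bond order in the IAO basis, at B3LYP-D3(BJ)/def2-SVP. On the boat path, O4-C9 is further along than C8-C2 at the boat transition state. Likewise, at the chair transition state, O4-C9 is further along than C8-C2. Setting the two side by side, the mean share of their change in bond order that the two forming and breaking bonds have made at the boat transition state, 46%, and that at the chair transition state, 43%, are about the same. As to position, the transition state is central in both paths. On how evenly the bonds change, the synchronicity at the chair transition state, 0.60, is larger than that at the boat transition state, 0.53.

And the C8-C2 distance beside the barrier?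

In this pair the lower barrier in electronic energy above the reactant at its lowest located minimum at ωB97M-V/def2-TZVP//B3LYP-D3(BJ)/def2-SVP in the gas phase goes with the shorter C8-C2 distance at the transition state.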